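`FC(F)(F)c1cccc([C@H:9]([CH:7]=[CH2:2])[O:6][C:4](C(F)(F)F)=[NH:5])c1`

What sits on the reacting atoms? C9 bears a hydrogen, O6, the alkene carbon C7 and a benzene ring that carries a trifluoromethyl group. C4 bears O6, N5 and a second trifluoromethyl group, and N5 carries a hydrogen. C2 is the methylene end of the alkene. The reaction as drawn is `FC(F)(F)c1cccc([C@H:9]([CH:7]=[CH2:2])[O:6][C:4](C(F)(F)F)=[NH:5])c1>>FC(F)(F)c1cccc(/[CH:9]=[CH:7]\[CH2:2][NH:5][C:4](C(F)(F)F)=[O:6])c1`.

The step drawn here, read from left to right, is a [3,3]-sigmatropic rearrangement of an allylic imidate to an amide (the Overman type).

Which bonds have to change? O6-C9 breaks and N5-C2 forms. Read from the drawing, C4-O6 rises to a double bond, C9-C7 rises to a double bond, N5-C4 drops to a single bond and C7-C2 drops to a single bond. At the saddle point the reacting atoms form a ring of six atoms, in a chair.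

Two things have to be known: how high that saddle point lies and how far down the product lies. What can be argued before any calculation? The forecaster reasoned that an amide should be a far more stable group than an imidate. The new alkene should gain conjugation with the aryl ring, though the cis geometry should cost some of it. The forecaster concluded that the step should be clearly exothermic. The aryl group on C9 would have to sit pseudoaxial in the chair leading to the cis alkene, which would raise the saddle point. The forecaster reasoned that the trifluoromethyl group on C4 would lower the barrier, and that the benzylic position at C9 would help too. Those activating effects would be weighed against the axial penalty.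

Here the level is ωB97M-V/def2-TZVP//B3LYP-D3(BJ)/def2-SVP in the gas phase, energies are told in electronic energy and a barrier is measured from the reactant at its lowest located minimum, save where something else is named.

How high is the saddle point, then? The calculation finds a barrier of 36.1 kcal/mol in electronic energy above the reactant at its lowest located minimum at ωB97M-V/def2-TZVP//B3LYP-D3(BJ)/def2-SVP in the gas phase. The blind forecast of 27.0 kcal/mol for the barrier in electronic energy above the reactant at its lowest located minimum at ωB97M-V/def2-TZVP//B3LYP-D3(BJ)/def2-SVP in the gas phase proved 9.1 kcal/mol too low.

Is that number tied to one level? Level after level on the same structures (the saddle point and the minima on both sides, from B3LYP-D3(BJ)/def2-SVP), the barrier in electronic energy above the reactant at its lowest located minimum in the gas phase reads 29.5 kcal/mol at B3LYP-D3(BJ)/def2-SVP, 27.6 kcal/mol at B3LYP-D3(BJ)/6-31G(d), 36.5 kcal/mol at M06-2X/6-311+G(d,p), 37.2 kcal/mol at ωB97X-D/def2-SVP and 36.1 kcal/mol at ωB97M-V/def2-TZVP. How far does each level stand from the one that made the geometries? Set against B3LYP-D3(BJ)/def2-SVP, B3LYP-D3(BJ)/6-31G(d)//B3LYP-D3(BJ)/def2-SVP lowers the barrier, counted from the reactant at its lowest located minimum, by 1.9 kcal/mol; both barriers are in electronic energy in the gas phase. Next, set against B3LYP-D3(BJ)/def2-SVP, M06-2X/6-311+G(d,p)//B3LYP-D3(BJ)/def2-SVP raises the barrier, counted from the reactant at its lowest located minimum, by 7.0 kcal/mol; both barriers are in electronic energy in the gas phase. Finally, set against B3LYP-D3(BJ)/def2-SVP, ωB97X-D/def2-SVP//B3LYP-D3(BJ)/def2-SVP raises the barrier, counted from the reactant at its lowest located minimum, by 7.7 kcal/mol; both barriers are in electronic energy in the gas phase.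

What of a continuum around the molecule? The barrier, counted from the reactant at its lowest located minimum, falls by 1.2 kcal/mol on the way from the gas phase into a conductor-like polarizable continuum model of toluene, at B3LYP-D3(BJ)/def2-SVP, in electronic energy. With a second model of the same solvent, the barrier, counted from the reactant at its lowest located minimum, falls by 1.6 kcal/mol on the way from the gas phase into the SMD (solvation model based on density) continuum model of toluene, at B3LYP-D3(BJ)/def2-SVP, in electronic energy. Turning to another solvent, the barrier, counted from the reactant at its lowest located minimum, falls by 2.3 kcal/mol on the way from the gas phase into a conductor-like polarizable continuum model of acetonitrile, at B3LYP-D3(BJ)/def2-SVP, in electronic energy. With its second model, the barrier, counted from the reactant at its lowest located minimum, falls by 2.9 kcal/mol on the way from the gas phase into the SMD (solvation model based on density) continuum model of acetonitrile, at B3LYP-D3(BJ)/def2-SVP, in electronic energy.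

Where does the step lead? The path ends with a -18.0 kcal/mol reaction energy in electronic energy between the minima at the two ends of the path at ωB97M-V/def2-TZVP//B3LYP-D3(BJ)/def2-SVP in the gas phase. The same path also shows a -23.0 kcal/mol reaction energy in electronic energy between the minima at the two ends of the path at B3LYP-D3(BJ)/def2-SVP in the gas phase. The step also has a -17.6 kcal/mol reaction energy in electronic energy between the reactant and the product, each at its lowest located minimum at ωB97M-V/def2-TZVP//B3LYP-D3(BJ)/def2-SVP in the gas phase. The blind forecast of -17.0 kcal/mol for the reaction energy in electronic energy between the reactant and the product, each at its lowest located minimum at ωB97M-V/def2-TZVP//B3LYP-D3(BJ)/def2-SVP in the gas phase proved 0.6 kcal/mol too high, which counts as a hit.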